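`C[N+:9](=[CH2:5])[CH2-:3].CO[CH:8]=[CH2:2]>>CO[C@H:8]1[CH2:3][N:9](C)[CH2:5][CH2:2]1`

`C=C/[CH:5]=[N+:9](\C)[CH2-:3].CO[CH:8]=[CH2:2]>>C=C[C@@H:5]1[N:9](C)[CH2:3][C@H:8](OC)[CH2:2]1`

The two reactions shown share their class: either one, taken from left to right as drawn, is a 1,3-dipolar cycloaddition of an azomethine ylide to an alkene.

The two reactions differ at one position: where the hydrogen member has a hydrogen on C5, the vinyl member has a vinyl group. Two molecules stand on the left-hand side of each reaction. One is the azomethine ylide, in which N9 carries a methyl group and a formal positive charge, is double-bonded to C5 and is single-bonded to C3, a methylene end with a formal negative charge. The other is the alkene, with C2 double-bonded to C8 and a methoxy group on C8. One molecule stands on the right-hand side of each reaction: a saturated ring of five atoms, running N9, C3, C8, C2, C5 and back to N9. In both reactions, C5-C2 forms and C3-C8 forms. C5-N9 drops to a single bond, C2-C8 drops to a single bond, and the formal charges on N9 and C3 are gone. The vinyl group stands directly on C5, an atom whose bonds change. On the left-hand side, that atom is the ylide carbon double-bonded to N9; on the right-hand side, it is the ring carbon between N9 and C2.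

Gas phase and electronic energy are common to the four reaction energies; one definition serves both members: right-hand side less left-hand side, taken between the separate, relaxed molecules of the two sides; lower means further towards the negative; at 1.0 kcal/mol or less apart, two reaction energies are too close to call; the same structures, those optimised at B3LYP-D3(BJ)/def2-SVP, are used at both levels.

At M06-2X/def2-TZVP, -66.5 kcal/mol is computed as the reaction energy of the hydrogen member, -59.8 kcal/mol as that of the vinyl member; the difference comes to 6.7 kcal/mol, and the lower value belongs to the hydrogen member.

Taken at ωB97M-V/def2-TZVP, the reaction energy is -70.2 kcal/mol in the hydrogen member's case and -65.8 kcal/mol in the vinyl member's: a difference of 4.4 kcal/mol, and the hydrogen member lies lower.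

The difference, the vinyl member's reaction energy less the hydrogen member's, is itself a reaction energy: that of a formal exchange, the vinyl member's reaction run forwards and the hydrogen member's run backwards.

Putting ωB97M-V/def2-TZVP in place of M06-2X/def2-TZVP shifts the hydrogen member's reaction energy by -3.7 kcal/mol and the vinyl member's by -6.0 kcal/mol; the difference reads +6.7 kcal/mol at M06-2X/def2-TZVP and +4.4 kcal/mol at ωB97M-V/def2-TZVP and so changes by 2.3 kcal/mol.

The count for this class covers 603 pairs built from 487 reactions: the median shift of a reaction energy is 4.4 kcal/mol in size, the median change of a difference 0.3 kcal/mol; eight in ten differences change by 0.7 kcal/mol or less; ranking is possible at M06-2X/def2-TZVP for 473 pairs: at ωB97M-V/def2-TZVP the ranking comes out the same in 445, opposite in none, too close to call in 28; this pair is one of the pairs counted for the class.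

Looking ahead to the next pair of this class, the difference at ωB97M-V/def2-TZVP can be put equal to the one at M06-2X/def2-TZVP, a rule that is off by 0.7 kcal/mol or less eight times out of ten; in 445 of the 473 ranked pairs the lower member stays the same; one reaction energy alone shifts by 4.4 kcal/mol in the median, at least double the 0.3 kcal/mol of a difference; the 0.7 kcal/mol reflects how the differences scatter, not how accurate either level is.

Carried over unchanged, this pair's difference would be off by 2.3 kcal/mol, outside the 0.7 kcal/mol allowed; and the hydrogen member keeps the lower reaction energy from M06-2X/def2-TZVP to ωB97M-V/def2-TZVP.

How often such an estimate holds was counted on some computed cases of the class; for further cases it may hold less often.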